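`C=[CH:9]C.O=[C:6](O)[N:1](O)O`

Which of the bonds C9-C6, H9-N1, C9-H9 and N1-C6 have to be made and which broken in `C=[CH:9]C.O=[C:6](O)[N:1](O)O>>C=[C:9](C)[C:6](=O)O.O[NH:1]O`, and what is the barrier of this step? In this step, as in every member of its class, a carbon-carbon bond forms, a hydrogen-nitrogen bond forms, a carbon-hydrogen bond breaks and a carbon-nitrogen bond breaks; the members are steps that start from two molecules, all from a public data set and recomputed here. For the class it counts which bonds change and which of them share an atom, nothing else in the molecules; no member has more than 10 non-hydrogen atoms.

One molecule is propene, `C=[CH:9]C`. C9 is its central alkene carbon, carrying the methyl group, the double bond to the terminal methylene carbon, and H9. The other molecule, `O=[C:6](O)[N:1](O)O`, is a carbamic acid with two hydroxyl groups on its nitrogen. In it, C6 is the carboxyl carbon, bearing a doubly bonded oxygen and a hydroxyl group, and N1 is the nitrogen, joined by single bonds to C6 and to the two hydroxyl oxygens. Both molecules are neutral as drawn, with no formal charge on any atom. C9-C6 and H9-N1 are the two bonds to be made, the first between the alkene carbon and the carboxyl carbon, the second between the hydrogen and the nitrogen. C9-H9 and N1-C6 are the two bonds to be broken. At the saddle point, C9, C6, N1 and H9 form a ring of four reacting atoms. New in `C=[C:9](C)[C:6](=O)O`, methacrylic acid, is the C9-C6 bond: C9 now bears the carboxyl group where H9 stood. New in `O[NH:1]O` is the H9-N1 bond: N1 now bears the former H9 where C6 stood.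

In this class two molecules meet at the saddle point; its barriers here are measured from the separated molecules, at B3LYP-D3(BJ)/def2-SVP, on that level's own geometries and harmonic frequencies, each gas ideal at 1 atm, 298.15 K. A free energy of activation holds more than the electronic barrier: the changes in zero-point energy and thermal enthalpy, and the entropy change times minus the temperature. In electronic energy the barrier is 69.2 kcal/mol, in free energy 77.7 kcal/mol: this step's correction comes to +8.5 kcal/mol. +11.7 kcal/mol is the entropy term by itself: where two molecules moved and turned freely, one unit does so at the saddle point, and the rest has become vibration. Four in five of 130 counted steps of the class show a correction from +8.3 kcal/mol to +11.2 kcal/mol, median +9.7 kcal/mol; this step's correction lies inside that range. With 9.7 kcal/mol added, the electronic barrier met the barrier in free energy within 1.5 kcal/mol in at least four of five counted steps; the same serves for a further step of the class. The rule's answer for this step is 78.9 kcal/mol, the calculated barrier 77.7 kcal/mol; they part by 1.2 kcal/mol: inside the margin.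

How often such an estimate holds was counted on some computed cases of the class; for further cases it may hold less often.

This step's electronic barrier is better taken from ωB97M-V/def2-TZVP, which on the same geometries gives 77.1 kcal/mol.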